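A: Shown `C[Se@@:1](=[O:2])[CH:3]1CC(C(F)F)(C(F)F)[CH2:6]1>>C[Se:1][OH:2].FC(F)C1(C(F)F)C[CH:3]=[CH:6]1`, the forecaster thought of the oxygen on selenium reaching for a hydrogen on the next ring carbon.

B: What does the drawing commit us to?

A: As drawn, from left to right, this step is a selenoxide syn elimination.

A: The reactant has a ring of four carbons. C3 carries the selenium, and the selenium bears a methyl group and O2. C6 stands next to C3 and holds H6, and the ring carbon on the far side of C6 holds two difluoromethyl groups. H6-O2 forms, while H6-C6 and C3-Se1 break. C6-C3 rises to a double bond, and Se1-O2 drops to a single bond.

B: What did the forecaster make of all this?

A: The forecaster pictured the oxygen taking the hydrogen as the carbon-selenium bond gave way, in one five-membered cyclic transfer. The forecaster reasoned that a double bond inside a four-membered ring would make the step less favourable and would raise the barrier. It guessed one figure for the barrier from that reasoning.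

B: And the distances at the saddle point?

A: The forecaster expected a stretched carbon-selenium bond because it thought that bond long and soft. It expected an elongated carbon-hydrogen bond as well, and it guessed a figure for each of the two distances.

B: Where along the path should the transition state stand?

A: The forecaster reasoned that a less favourable step should place the transition state later than in an open-chain case. It concluded that the transition state would be central.

B: Then to the calculation. How high is the climb?

A: What follows is electronic energy with zero-point energy at ωB97M-V/def2-TZVP on geometries from B3LYP-D3(BJ)/def2-SVP in the gas phase, with each barrier counted from the reactant at its lowest located minimum, wherever nothing else is named. On the geometries optimised at B3LYP-D3(BJ)/def2-SVP, the saddle point's and those of the minima on both sides, the barrier in electronic energy with zero-point energy above the reactant at its lowest located minimum in the gas phase comes to 18.1 kcal/mol at B3LYP-D3(BJ)/def2-SVP, 20.7 kcal/mol at B3LYP/6-31G(d), 22.0 kcal/mol at B3LYP-D3(BJ)/def2-TZVP, 23.1 kcal/mol at PBE0-D3(BJ)/def2-TZVP and 26.0 kcal/mol at ωB97M-V/def2-TZVP. The blind forecast of 23.0 kcal/mol for the barrier in electronic energy with zero-point energy above the reactant at its lowest located minimum at ωB97M-V/def2-TZVP//B3LYP-D3(BJ)/def2-SVP in the gas phase proved 3.0 kcal/mol too low.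

B: And the balance between the two sides of the equation?

A: The step carries a reaction energy that comes to 6.9 kcal/mol between the separate, relaxed molecules of the two sides, in electronic energy with zero-point energy at ωB97M-V/def2-TZVP//B3LYP-D3(BJ)/def2-SVP in the gas phase.

B: What marks the saddle point itself?

A: The optimised structure has a single imaginary frequency of 1257i cm-1. Inside that mode, H6-O2 makes up 50% of the stretching of the three forming and breaking bonds in the imaginary mode, and H6-C6 makes up 49% of the stretching of the three forming and breaking bonds in the imaginary mode. For the third bond, C3-Se1 makes up 0% of the stretching of the three forming and breaking bonds in the imaginary mode.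

B: Take the bond that loses the hydrogen. How long does H6-C6 get?

A: The path runs from H6-C6 measuring 1.10 Å at the reactant end of the path to H6-C6 measuring 1.38 Å at the transition state. The forecast of 1.35 Å for H6-C6 proved 0.03 Å too short, which counts as a hit.

B: And the bond to selenium?

A: Here the calculation runs from C3-Se1 measuring 2.02 Å at the reactant end of the path to C3-Se1 measuring 2.46 Å at the transition state. The forecast of 2.40 Å for C3-Se1 proved 0.06 Å too short, which counts as a hit.

B: Where does the hydrogen end up?

A: On the oxygen, the saddle point has H6-O2 measuring 1.22 Å, set against H6-O2 measuring 0.97 Å at the product end of the path.

B: Now the electrons. How far has each bond come, and where do the charges go?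

A: The charges are IAO charges and the bond orders are of Wiberg's kind, in the IAO basis, at B3LYP-D3(BJ)/def2-SVP. The bond that forms shows an H6-O2 bond order of 0.45 at the transition state. For the two bonds that break, the bond order of H6-C6 at the transition state, 0.43, and that of C3-Se1, 0.47, are about the same. The two bonds that change their order show a C6-C3 bond order of 1.31 at the transition state and an Se1-O2 bond order of 1.07.

B: And the atoms?

A: The selenium atom starts as Se1 with a charge of 1.07 e at the reactant end of the path and then stands as Se1 with a charge of 0.71 e at the transition state. Its oxygen starts as O2 with a charge of -0.87 e at the reactant end of the path and then stands as O2 with a charge of -0.70 e at the transition state. The ring carbon that gives up the selenium starts as C3 with a charge of -0.27 e at the reactant end of the path and then stands as C3 with a charge of -0.13 e at the transition state.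

B: So where does the transition state stand on the path?

A: The path has a single stage. H6-C6 and H6-O2 are about equally far along at the transition state, and along the path H6-C6 and H6-O2 change together. H6-O2 has made 53% of its change in bond order at the transition state, and H6-C6 has made 53% of its change in bond order. For the bond to selenium, C3-Se1 has made 43% of its change in bond order. On average the three forming and breaking bonds stand at 49% of their change in bond order, and the three bonds have a synchronicity of 0.93 at the transition state. The blind forecast that the transition state would be central holds: the transition state is central.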